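`O=C1CC[N+:2](=[CH2:7])[N-:9]1.COC[C:4]#[CH:5]>>COC[C:4]1=[CH:5][CH2:7][N:2]2CCC(=O)[N:9]21`

`O=C1CC[N+:2](=[CH2:7])[N-:9]1.Cl[C:4]#[CH:5]>>O=C1CC[N:2]2[CH2:7][CH:5]=[C:4](Cl)[N:9]12`

As drawn, from left to right, either reaction is a 1,3-dipolar cycloaddition of an azomethine imine to an alkyne.

One change between the two: C4 carries a methoxymethyl group in the methoxymethyl member and a chlorine atom in the chloro member. Everything else is shared. The azomethine imine is the same molecule in both, a five-membered ring of two adjacent nitrogens, two methylene carbons and a carbonyl carbon. N2 has the formal positive charge and a double bond out of the ring to the methylene carbon C7; N9 has the formal negative charge and is bonded to the carbonyl carbon. The alkynes are methyl propargyl ether and chloroacetylene, both terminal: C5 bears hydrogen, C4 the changed group. Worth keeping straight: two bonds form in each reaction, C7-C5 and N9-C4. C7-N2 drops to a single bond, and C5-C4 drops to a double bond. The changed group stands directly on a reacting atom: C4 takes on the new bond to N9. Each product is a neutral bicycle, two five-membered rings fused along the nitrogen-nitrogen bond. The new ring holds C5-C4 as its double bond, with C7 now a methylene carbon between C5 and N2.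

Both members' barriers are counted from the separated molecules; the kind of energy and the medium stay the same throughout: electronic energy, in the gas phase; which barrier is the lower is said only for gaps over 1.0 kcal/mol; both levels use one set of geometries, optimised at B3LYP-D3(BJ)/def2-SVP.

At B3LYP/def2-SVP one finds a barrier of 10.1 kcal/mol for the methoxymethyl member and of 12.9 kcal/mol for the chloro member: the two lie 2.8 kcal/mol apart, and the methoxymethyl member has the lower barrier.

The barriers at B3LYP-D3(BJ)/def2-SVP are 2.7 kcal/mol for the methoxymethyl member and 5.9 kcal/mol for the chloro member: the methoxymethyl member has the lower barrier, by 3.2 kcal/mol.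

Set against B3LYP/def2-SVP, B3LYP-D3(BJ)/def2-SVP moves the methoxymethyl member's barrier by -7.4 kcal/mol and the chloro member's by -7.0 kcal/mol; the gap, the chloro member's barrier less the methoxymethyl member's, goes from +2.8 kcal/mol to +3.2 kcal/mol: a move of 0.4 kcal/mol.

Taking the counted pairs of the class together, 147 pairs of 168 reactions, a gap moves by 0.5 kcal/mol in the median where a barrier moves by 8.2 kcal/mol (sizes alone), and by 0.9 kcal/mol or less in eight pairs of ten; the order that is called at B3LYP/def2-SVP, in 104 pairs, stands at B3LYP-D3(BJ)/def2-SVP in 94, is turned round in none and is too close to call in 10; the class's count takes in this pair too.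

When a further pair of the class is taken up, the estimate of the gap at B3LYP-D3(BJ)/def2-SVP is the gap at B3LYP/def2-SVP, to within 0.9 kcal/mol in eight cases of ten; a single barrier is another matter: its median move, 8.2 kcal/mol, is at least twice the gap's, 0.5 kcal/mol; the 0.9 kcal/mol comes from the spread of the gaps' moves and says nothing of the error of either level.

With 0.4 kcal/mol, the move of this pair's gap lies within the allowance of 0.9 kcal/mol; the methoxymethyl member has the lower barrier at B3LYP/def2-SVP and at B3LYP-D3(BJ)/def2-SVP alike: the order holds.

How often such an estimate holds was counted on some computed cases of the class; for further cases it may hold less often.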